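Faced with `C1CCCN1c1nc2nc(N3CCNCC3)nc(N3CCCC3)c2n[c:4]1[Cl:8].C1C[NH:1]CC1>>[Cl-:8].N1CCN(CC1)c1nc(N2CCCC2)c2n[c:4](c(N3CCCC3)nc2n1)[NH+:1]1CCCC1`, the forecaster thought first about charge: it reasoned that with no base present N1 would keep its proton. The step would then end as a cation bearing an ammonium group, next to a chloride anion.

The step is an attack of a neutral amine on a heteroaryl carbon that bears chlorine. The substrate carries Cl8 on C4, and the pyrrolidine brings N1. C4-N1 forms and Cl8-C4 breaks.

How costly should that separation of charge be? The forecaster reasoned that in the gas phase only the attraction between the two ions would stabilise it. It judged that the ring nitrogen next to C4 and the fused pyrimidine ring would activate that carbon. The forecaster also reasoned that three amino donors would push electron density into the system and raise the barrier. It thought the pyrrolidine group on the neighbouring carbon would do this most directly. The forecaster expected the main relief from a weak contact between the N1 proton and the developing chloride. That contact should keep the ion pair tight, and it should lower the barrier against separated charges. From these points the forecaster inferred a figure for the barrier.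

How far should the two bonds have changed at the saddle point? The forecaster pictured a fairly late transition state. It expected C4-N1 to be largely formed but longer than a normal aryl amine bond. It reasoned that charge separation would need the leaving group to have moved off, so Cl8-C4 should be clearly stretched.

Now for the calculation. The origin of both energies and geometries is OrbMol v2, a neural network potential. Energies are gas-phase electronic energy, measured from the complex of both partners.

What is the energy balance of the step? The computation yields a reaction energy of -11.8 kcal/mol between the path's two minima, where the products remain together as an ion pair.

And how high is the saddle point? The computed step has a barrier of 29.5 kcal/mol. The blind guess of 38.0 kcal/mol for the barrier proved 8.5 kcal/mol too high. A single arrangement and conformer of the partners was followed, and a lower one is not ruled out.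

Next, the forming bond. GFN2-xTB gave the Wiberg bond orders and the charges. The optimised structure shows a C4-N1 distance of 1.83 Å at the saddle. The forecast of 1.65 Å for C4-N1 proved 0.18 Å too short. The saddle point also shows C4-N1 with a bond order of 0.46. The product side carries C4-N1 at 1.47 Å at the path's end.

What of the bond to chlorine? The reactant shows a Cl8-C4 separation of 1.75 Å at the reactant end of the path. The saddle point shows Cl8-C4 with a bond order of 0.67 in the transition state and Cl8-C4 measuring 1.97 Å in the transition structure. The guess of 2.35 Å for Cl8-C4 came out 0.38 Å too long. The potential was built to copy ωB97M-V/def2-TZVPD. One shift fitted to DFT on similar steps lowered the energy of the saddle point by three tenths of a kcal/mol.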